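What happens along the step `C[C:7](C)(/[CH:3]=[CH:8]/CC#N)[O:2][C:9]#[N:4]>>C[C:7](C)=[CH:3][C@H:8](CC#N)[N:4]=[C:9]=[O:2]`, and how high is its barrier?

C7 carries two methyl groups and is bonded to the alkene carbon C3 and to O2. O2 is joined to C9, and C9 ends in a triple bond to N4. The other alkene carbon, C8, carries a cyanomethyl group. The step drawn here, read from left to right, is a [3,3]-sigmatropic rearrangement of an allylic cyanate or thiocyanate to an isocyanate or isothiocyanate. As drawn, N4-C8 forms and O2-C7 breaks, C7-C3 rises to a double bond, C3-C8 drops to a single bond, C9-N4 drops to a double bond and C9-O2 rises to a double bond. The reacting atoms O2, C7, C3, C8, N4 and C9 form a ring of six atoms at the transition state.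

The forecaster reasoned that the isocyanate would be much more stable than the cyanate, so the transition state should be early. The forecaster argued that the two methyl groups on C7 would stabilise the centre formed as O2-C7 breaks, so O2-C7 should change before N4-C8. The cyanomethyl group on C8 should slow attack by N4 at that carbon. The forecaster assumed that the two events would be coupled through one transition state, so the path should run in one stage. The forecaster concluded that the weak tertiary carbon-oxygen bond and the stable isocyanate should keep the barrier down.

Now to the calculation, where energies are given in electronic energy at B3LYP-D3(BJ)/def2-SVP in the gas phase and a barrier is counted from the minimum at the reactant end of the path, unless something else is named. In addition, by bond order is meant the Wiberg bond order in the IAO basis, by charge the IAO charge. Along the path, the bonds to watch are N4-C8 and O2-C7. Once 2% of the stretch of the path in which the bonds change lies behind, the electronic energy at B3LYP-D3(BJ)/def2-SVP in the gas phase has come to 4.2 kcal/mol above the minimum at the reactant end of the path; N4-C8 measures 2.83 Å (bond order 0.02), O2-C7 measures 1.58 Å (0.71).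

Where does the transition state lie? The transition state is reached at 37% of the stretch of the path in which the bonds change. The blind forecast that the transition state would be early does not hold: judged by how far the bond changes have come at the transition state, 40% on average (under 40% early, over 60% late), the transition state is central; the per cent of the stretch says where it lies on the way, which is another measure.

How high is the barrier? The calculation gives a barrier of 15.4 kcal/mol above the minimum at the reactant end of the path, in electronic energy at ωB97M-V/def2-TZVP//B3LYP-D3(BJ)/def2-SVP in the gas phase. Beside it stands a barrier of 9.5 kcal/mol above the minimum at the reactant end of the path, in electronic energy at B3LYP-D3(BJ)/def2-SVP in the gas phase. The blind forecast of 19.0 kcal/mol for the barrier in electronic energy above the minimum at the reactant end of the path at B3LYP-D3(BJ)/def2-SVP in the gas phase turned out 9.5 kcal/mol too high.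

Do O2-C7 and N4-C8 change together or one after the other? The blind forecast that O2-C7 would change before N4-C8 along the path holds: along the path N4-C8 lags behind O2-C7. In numbers, O2-C7 reaches half of its change at 26% of the stretch of the path in which the bonds change, and N4-C8 reaches half of its change at 70% of that stretch. As to the course of the bond changes, the blind forecast that the path would run in one stage holds: along the path the bonds change in one stage.

The atoms to look at now are N4, C8, O2 and C7 once more, at a second point of the path. Once 49% of the stretch of the path in which the bonds change lies behind, the electronic energy at B3LYP-D3(BJ)/def2-SVP in the gas phase has come to 8.8 kcal/mol above the minimum at the reactant end of the path; N4-C8 measures 2.34 Å (bond order 0.23), O2-C7 measures 2.26 Å (0.17). From the point at 49% of that stretch the energy has 37.6 kcal/mol yet to fall to the minimum at the product end of the path. The calculation gives a reaction energy of -28.8 kcal/mol between the minima at the two ends of the path, in electronic energy at B3LYP-D3(BJ)/def2-SVP in the gas phase.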